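`C/[N:8]=[CH:9]/[CH:3]=[C:2](/c1cccc(F)c1)[O:1][C:5](C)=O>>C[N:8](/[CH:9]=[CH:3]\[C:2](c1cccc(F)c1)=[O:1])[C:5](C)=O`

`COC(OC)/[C:2](=[CH:3]/[CH:9]=[N:8]/C)[O:1][C:5](C)=O>>COC(OC)[C:2](/[CH:3]=[CH:9]\[N:8](C)[C:5](C)=O)=[O:1]`

The two reactions shown share their class: either one, taken from left to right as drawn, is a 1,5-shift of an acyl group from oxygen to nitrogen.

The two structures differ at one place, the group on C2: the 3-fluorophenyl member has a 3-fluorophenyl ring there, the dimethoxymethyl member a dimethoxymethyl group. On the left-hand side of each reaction stands an open chain: a methyl group on N8, a double bond between N8 and C9, a single bond from C9 to C3, a double bond between C3 and C2, and on C2 the oxygen O1, which carries the acetyl group through its carbonyl carbon C5. On the right-hand side the acetyl group stands on N8, which also carries the methyl group and C9, and O1 is the oxygen of a ketone at C2. In both members N8-C5 is the new bond and O1-C5 is lost. In the chain, C9-C3 rises to a double bond, C2-O1 rises to a double bond, N8-C9 drops to a single bond and C3-C2 drops to a single bond. The changed group is bonded to C2 on both sides. C2 has bonds that change, C2-O1 and C3-C2, so the group stands on such an atom; it is next to O1 and at the opposite end of the chain from N8.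

The structures of reactants and products were optimised once, at B3LYP-D3(BJ)/def2-SVP, and their harmonic frequencies come from that level too; the four reaction energies are computed at B3LYP-D3(BJ)/def2-SVP for the gas phase; a reaction energy is, for both members, the difference between the reactant and the product, each at its lowest located minimum, left-hand side subtracted from right-hand side; reaction energies are ranked with their signs, the more negative being the lower, and not ranked at 1.0 kcal/mol or less apart; the conditions behind a free energy are an ideal gas at 1 atm for each molecule, and 298.15 K.

In electronic energy the 3-fluorophenyl member shows a reaction energy of -12.4 kcal/mol, the dimethoxymethyl member one of -9.6 kcal/mol; the 3-fluorophenyl member's reaction energy is the lower of the two, by 2.8 kcal/mol.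

In free energy the reaction energy of the 3-fluorophenyl member is -10.0 kcal/mol and that of the dimethoxymethyl member -9.4 kcal/mol; the two differ by 0.6 kcal/mol: too close to call.

The difference, the dimethoxymethyl member's reaction energy less the 3-fluorophenyl member's, is itself a reaction energy: that of a formal exchange, the dimethoxymethyl member's reaction run forwards and the 3-fluorophenyl member's run backwards.

Between electronic energy and free energy the shifts in reaction energy are +2.4 kcal/mol for the 3-fluorophenyl member, +0.2 kcal/mol for the dimethoxymethyl member; that takes the difference from +2.8 kcal/mol to +0.6 kcal/mol: a change of 2.2 kcal/mol.

For this class the count runs over 169 pairs, which draw on 148 reactions: the median shift of a reaction energy is 1.5 kcal/mol in size, the median change of a difference 0.6 kcal/mol; eight in ten differences change by 1.1 kcal/mol or less; for the 108 pairs that can be ranked in electronic energy, the ranking in free energy is the same in 98, reversed in none and too close to call in 10; the pairs counted for the class include this pair.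

In the case of one more pair from this class, no correction is applied: the difference in electronic energy is taken over in free energy, and eight times out of ten that misses by 1.1 kcal/mol or less; the lower member stays the lower in 98 of 108 pairs that can be ranked; a difference changes by 0.6 kcal/mol in the median, a reaction energy on its own shifts by 1.5 kcal/mol: at least twice as much; the counts compare one setting with the other and give no verdict on the harmonic treatment.

This pair: a change of 2.2 kcal/mol in the difference, outside the 1.1 kcal/mol that covers eight pairs in ten; the 3-fluorophenyl member lies lower in electronic energy, while in free energy no lower member can be named.

How often such an estimate holds was counted on some computed cases of the class; for further cases it may hold less often.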